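You have a methylene group on nitrogen and an unsubstituted terminal carbon in this reaction: `COCC[CH2:9][N+:7]#[C-:6]>>COCC[CH2:9][C:6]#[N:7]`. As drawn, from left to right, this step is a rearrangement of an isocyanide to a nitrile.

What is attached to the reacting atoms on the left? C9 is a methylene carbon with two hydrogens, and its other neighbour is the next methylene of the chain. N7 bears C9 and the triple bond to C6, and the drawing gives N7 a positive formal charge. C6 is the end of the molecule: it has the triple bond to N7, a negative formal charge and no other substituent. Where is the oxygen? Count along the chain from C9: the next methylene carbon, then a second one, and that second one carries the methoxy group. That oxygen is no reacting atom, and its bonds are the same on both sides.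

Count the atoms on each side and you find the same set, so the two molecules are isomers. Which bonds change? Two of them. C9-C6 forms. C9-N7 breaks. Do any other atoms change partners? None do: the hydrogens on C9 stay on C9, and a triple bond joins C6 and N7 on both sides of the drawing. What is new in the product? C9 now bears C6, C6 is the inner atom of a cyano group, with a carbon neighbour and the triple bond, and N7 is the terminal atom, with nothing beyond that triple bond. The product carries no formal charges as drawn.

Both barriers count from the reactant at its lowest located minimum, at B3LYP-D3(BJ)/def2-SVP in the gas phase, with geometries and harmonic frequencies of that level; in this class one molecule passes through the saddle point. Added here is the change in zero-point energy, the energy that a molecule's vibrations keep even at absolute zero. In electronic energy 46.5 kcal/mol, with zero-point energy 44.5 kcal/mol: this reaction's correction comes to -2.0 kcal/mol. 192 reactions counted for the class: a median correction of -1.6 kcal/mol, four in five between -1.8 kcal/mol and -1.6 kcal/mol. Taking 1.6 kcal/mol off the electronic barrier of each of these reactions gave the one with zero-point energy to within 0.2 kcal/mol in at least four cases in five: the margin to keep. 46.5 kcal/mol less 1.6 kcal/mol leaves 44.9 kcal/mol; computed: 44.5 kcal/mol; the gap, 0.4 kcal/mol, lies outside the margin.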